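The bonds that have to be made and broken stand in this reaction: `N#C[C:8]1=[C:4](C#N)[C@@H:1]2[CH2:5][CH2:2][C@H:3]1[CH:9]=[C:7]2OC(F)(F)F>>N#C[c:8]1[c:4](C#N)[cH:1][c:7](OC(F)(F)F)[cH:9][cH:3]1.[CH2:5]=[CH2:2]`. The step drawn here, read from left to right, is a retro-Diels-Alder loss of an alkene from a bicyclooctadiene to an arene. Two bonds break, C1-C5 and C3-C2. No bond forms between atoms that were apart in the reactant; every other change lies between atoms already joined. The reactant is a bicyclic diene with two bridgehead carbons, C1 and C3, each bearing one hydrogen. Three bridges of two carbons each run between them. One bridge is C5 and C2, two methylene carbons joined by a single bond. Another is C4 and C8, a double bond with a cyano group on each carbon; C4 is bonded to C1 and C8 to C3. The remaining bridge is C7 and C9, also a double bond; C7 is bonded to C1 and carries the trifluoromethoxy group through its oxygen, and C9 is bonded to C3 and bears one hydrogen. The two bonds that break are the ones tying the methylene bridge to the bridgeheads. C5 and C2 leave as ethene, and C2-C5 rises to a double bond. The other product holds a new benzene ring of six carbons, C1, C4, C8, C3, C9 and C7, in which C1-C4, C1-C7, C8-C3 and C3-C9 gain double-bond character. C4-C8 and C9-C7 are double bonds in the reactant and ring bonds in the product. The two cyano groups stand on neighbouring ring carbons, C4 and C8, and the trifluoromethoxy group on C7, with C1 between C7 and C4. On geometries from B3LYP-D3(BJ)/def2-SVP throughout: electronic energies in the gas phase, with barriers from the reactant at its lowest located minimum. At B3LYP-D3(BJ)/def2-SVP this step's barrier is 30.6 kcal/mol, at B3LYP-D3(BJ)/def2-TZVP 28.6 kcal/mol: a move by -2.0 kcal/mol. In its class, 112 steps computed alike, the same change comes to -2.5 kcal/mol in the median and to between -2.8 kcal/mol and -2.1 kcal/mol in eight of ten: this step lies over the upper end of that span. What to allow for on a next step of this class computed alike: 0.4 kcal/mol around the barrier at B3LYP-D3(BJ)/def2-SVP with the class's median added, as in eight of ten or more of these steps. This step's own sum, 28.1 kcal/mol, misses its barrier at B3LYP-D3(BJ)/def2-TZVP by 0.5 kcal/mol: more than the allowance; with nothing added the two barriers lie 2.0 kcal/mol apart; this step is itself among the 112 steps counted. With the geometries unchanged, a better level, ωB97M-V/def2-TZVP, gives this step a barrier of 37.2 kcal/mol.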